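`COC(=O)C[C:2](=[CH2:5])[CH2:3][S:1][C:7]#[N:6]`

As drawn, C3 and C5 are methylene ends on C2, the cyano group sits on S1, and C2 also carries a methylene that bears the ester group: `COC(=O)C[C:2](=[CH2:5])[CH2:3][S:1][C:7]#[N:6]>>COC(=O)C[C:2]([CH2:5][N:6]=[C:7]=[S:1])=[CH2:3]`.

Which bonds change? N6-C5 forms and S1-C3 breaks, while C3-C2 rises to a double bond, C2-C5 drops to a single bond, N6-C7 drops from a triple to a double bond and C7-S1 gains double-bond character. At the transition state the reacting atoms form a ring of six atoms.

As drawn, from left to right, this step is a [3,3]-sigmatropic rearrangement of an allylic cyanate or thiocyanate to an isocyanate or isothiocyanate.

What should the structures lead one to think? The forecaster reasoned that the ester group stood outside the ring and that its influence should be small. The forecaster expected the energetics to resemble those of a plain allyl thiocyanate. The forecaster reasoned that the shift should be thermally accessible because the breaking carbon-sulfur bond was weak and the nitrogen end of the cyano group was a good terminus.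

Where should the product lie? The forecaster expected the isothiocyanate to lie below the thiocyanate. The forecaster reasoned that the new nitrogen-carbon bond should be stronger than the sulfur-carbon bond and that the cumulated unit should be well stabilised. The forecaster thought the shift of the alkene should cost nothing, since it joined the same kind of terminal methylene.

How high is the barrier? Energies are given in electronic energy at ωB97M-V/def2-TZVP//B3LYP-D3(BJ)/def2-SVP in the gas phase and a barrier is counted from the reactant at its lowest located minimum, unless something else is named. On that footing the calculation gives a barrier of 28.7 kcal/mol at ωB97M-V/def2-TZVP//B3LYP-D3(BJ)/def2-SVP in the gas phase, in electronic energy, above the reactant at its lowest located minimum. The blind forecast of 27.0 kcal/mol for the barrier in electronic energy above the reactant at its lowest located minimum at ωB97M-V/def2-TZVP//B3LYP-D3(BJ)/def2-SVP in the gas phase lies 1.7 kcal/mol under the calculated value and counts as a hit.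

What does the kind of energy do to that figure? Zero-point energy comes next: going from electronic energy to electronic energy with zero-point energy at B3LYP-D3(BJ)/def2-SVP in the gas phase moves the barrier, counted from the reactant at its lowest located minimum, by 0.3 kcal/mol: the two values count as about the same. Enthalpy gives a barrier of 27.8 kcal/mol at ωB97M-V/def2-TZVP//B3LYP-D3(BJ)/def2-SVP in the gas phase, in enthalpy, above the reactant at its lowest located minimum. The harmonic free energy comes to a barrier of 30.5 kcal/mol at ωB97M-V/def2-TZVP//B3LYP-D3(BJ)/def2-SVP in the gas phase, in free energy (harmonic, 1 atm), above the reactant at its lowest located minimum. With the low modes treated after Grimme, the calculation has a barrier of 29.6 kcal/mol at ωB97M-V/def2-TZVP//B3LYP-D3(BJ)/def2-SVP in the gas phase, in free energy (low modes after Grimme, 1 atm), above the reactant at its lowest located minimum.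

What does the standard state change? The standard state of a free energy for dissolved species is the reference concentration at which each species is counted, in place of a reference pressure. On that scale the harmonic treatment yields a barrier of 30.5 kcal/mol at ωB97M-V/def2-TZVP//B3LYP-D3(BJ)/def2-SVP in the gas phase, in free energy (harmonic, 1 M), above the reactant at its lowest located minimum. The Grimme treatment yields a barrier of 29.6 kcal/mol at ωB97M-V/def2-TZVP//B3LYP-D3(BJ)/def2-SVP in the gas phase, in free energy (low modes after Grimme, 1 M), above the reactant at its lowest located minimum.

From where is the count made? The minimum at the reactant end of the path is a starting point of its own. Counted from there, the saddle point stands at a barrier of 27.5 kcal/mol at ωB97M-V/def2-TZVP//B3LYP-D3(BJ)/def2-SVP in the gas phase, in electronic energy, above the minimum at the reactant end of the path.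

Where does the step lead? The step reaches a reaction energy of -4.0 kcal/mol at ωB97M-V/def2-TZVP//B3LYP-D3(BJ)/def2-SVP in the gas phase, in electronic energy, between the reactant and the product, each at its lowest located minimum. The path shows a reaction energy of -2.6 kcal/mol at ωB97M-V/def2-TZVP//B3LYP-D3(BJ)/def2-SVP in the gas phase, in electronic energy, between the minima at the two ends of the path. The same path has a reaction energy of -10.7 kcal/mol at B3LYP-D3(BJ)/def2-SVP in the gas phase, in electronic energy, between the minima at the two ends of the path. The blind forecast of -8.0 kcal/mol for the reaction energy in electronic energy between the reactant and the product, each at its lowest located minimum at ωB97M-V/def2-TZVP//B3LYP-D3(BJ)/def2-SVP in the gas phase lies 4.0 kcal/mol under the calculated value.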